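`C[C:6](=[S:5])[O:2][c:7]1ccc(-c2c(F)c(F)c(F)c(F)c2F)cc1`

What is the barrier of the step drawn below, and which other numbers can be quoted for the same saddle point?

The reactant has C6 in its centre: this carbon carries a methyl group, a double bond to S5 and a single bond to O2. O2 is also bonded to C7, a carbon of a benzene ring, and the opposite position of that ring bears a pentafluorophenyl group. S5 and C7 stand apart in the reactant, linked through C6 and O2. The reaction as drawn is `C[C:6](=[S:5])[O:2][c:7]1ccc(-c2c(F)c(F)c(F)c(F)c2F)cc1>>C[C:6]([S:5][c:7]1ccc(-c2c(F)c(F)c(F)c(F)c2F)cc1)=[O:2]`. As drawn, from left to right, this step is a 1,3 shift of an aryl group from oxygen to sulfur in O-aryl thiono compounds.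

The drawings show which bonds must change. C7-S5 forms and C7-O2 breaks. C7 stays in its ring, and its partner changes from O2 to S5. Comparing the two sides, O2-C6 rises to a double bond and C6-S5 drops to a single bond. The methyl group and the fluorinated ring keep their drawn bonds.

Three questions are open. How high is the saddle point between these two minima? How far does that number move when the geometries stay and the energy method changes, and how far when a continuum medium is added? Where does the step end?

For the energies that now come, the level is ωB97M-V/def2-TZVP//B3LYP-D3(BJ)/def2-SVP in the gas phase, the energies are given in electronic energy and a barrier is counted from the reactant at its lowest located minimum, unless something else is named. The saddle point of this step has a barrier that comes to 42.7 kcal/mol above the reactant at its lowest located minimum, in electronic energy at ωB97M-V/def2-TZVP//B3LYP-D3(BJ)/def2-SVP in the gas phase.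

The next setting to vary is the energy method. Keeping the structures of the saddle point and of the minima on both sides as B3LYP-D3(BJ)/def2-SVP gave them, the barrier in electronic energy above the reactant at its lowest located minimum in the gas phase is 40.8 kcal/mol at B3LYP-D3(BJ)/def2-SVP, 38.8 kcal/mol at B3LYP-D3(BJ)/def2-TZVP, 41.5 kcal/mol at PBE0-D3(BJ)/def2-SVP, 43.2 kcal/mol at ωB97X-D/def2-TZVP and 42.7 kcal/mol at ωB97M-V/def2-TZVP. Each of these values can also be set against the level of the geometries. With B3LYP-D3(BJ)/def2-SVP as the reference, B3LYP-D3(BJ)/def2-TZVP//B3LYP-D3(BJ)/def2-SVP gives a barrier, counted from the reactant at its lowest located minimum, that is 2.0 kcal/mol lower, in electronic energy in the gas phase. Next, with B3LYP-D3(BJ)/def2-SVP as the reference, PBE0-D3(BJ)/def2-SVP//B3LYP-D3(BJ)/def2-SVP moves the barrier, counted from the reactant at its lowest located minimum, by no more than 0.7 kcal/mol, in electronic energy in the gas phase: the two values count as about the same. Then, with B3LYP-D3(BJ)/def2-SVP as the reference, ωB97X-D/def2-TZVP//B3LYP-D3(BJ)/def2-SVP gives a barrier, counted from the reactant at its lowest located minimum, that is 2.4 kcal/mol higher, in electronic energy in the gas phase.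

The last setting to vary is the medium around the molecule, in four forms. Going from the gas phase to a conductor-like polarizable continuum model of acetonitrile at B3LYP-D3(BJ)/def2-SVP, in electronic energy, moves the barrier, counted from the reactant at its lowest located minimum, by 0.1 kcal/mol: the two values count as about the same. Next, going from the gas phase to the SMD (solvation model based on density) continuum model of acetonitrile at B3LYP-D3(BJ)/def2-SVP, in electronic energy, moves the barrier, counted from the reactant at its lowest located minimum, by 0.0 kcal/mol: the two values count as about the same. Then, going from the gas phase to a conductor-like polarizable continuum model of toluene at B3LYP-D3(BJ)/def2-SVP, in electronic energy, moves the barrier, counted from the reactant at its lowest located minimum, by 0.0 kcal/mol: the two values count as about the same. Finally, going from the gas phase to the SMD (solvation model based on density) continuum model of toluene at B3LYP-D3(BJ)/def2-SVP, in electronic energy, moves the barrier, counted from the reactant at its lowest located minimum, by 0.0 kcal/mol: the two values count as about the same.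

That leaves the far end of the path, the product with its acetyl group on S5. The step has a -11.0 kcal/mol reaction energy between the minima at the two ends of the path, in electronic energy at B3LYP-D3(BJ)/def2-SVP in the gas phase. The path shows a -11.8 kcal/mol reaction energy between the minima at the two ends of the path, in electronic energy at ωB97M-V/def2-TZVP//B3LYP-D3(BJ)/def2-SVP in the gas phase.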